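The bonds to be made and broken come before anything else, and the drawing has them, atom by atom: `C[C:4]1(C)[O:5][CH:7]=[C:6]1c1ccc(Cl)cc1>>C[C:4](C)=[C:6](c1ccc(Cl)cc1)[CH:7]=[O:5]`. O5-C4 breaks. Take that claim slowly: on the left O5 sits between C4 and C7, and on the right O5 is bound to C7 alone. No atom pair that stands apart on the left is joined on the right, and the chain C4, C6, C7, O5 stays whole. O5-C7 rises to a double bond. C6-C4 rises to a double bond. C7-C6 drops to a single bond. On the right C7 and O5 make an aldehyde group, and C4 and C6 make a carbon-carbon double bond. C4 carries two methyl groups on both sides, C6 carries the chlorophenyl ring, and C7 carries one hydrogen. The reactant holds a ring of four atoms, and the product has lost it.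

As drawn, from left to right, this step is a four-electron ring opening of a 2H-oxete.

Any claim about heights and bond orders needs its terms named, and a sceptic asks for them now. The level here is B3LYP-D3(BJ)/def2-SVP in the gas phase and the kind of energy electronic energy, save where another is named; a barrier is measured from the minimum at the reactant end of the path. Bond orders are Wiberg bond orders in the IAO basis and charges are IAO charges.

The bond to keep an eye on is O5-C4, the one the drawing gives up. How long is it near the start of the stretch in which the bonds change, and at what energy? The point at 1% of the stretch of the path in which the bonds change has an electronic energy at B3LYP-D3(BJ)/def2-SVP in the gas phase of 9.8 kcal/mol above the minimum at the reactant end of the path, with 1.61 Å for O5-C4 (bond order 0.82).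

Where does the transition state lie? The transition state comes at 60% of the stretch of the path in which the bonds change. What is left of O5-C4 at that saddle point? The point at 60% of the stretch of the path in which the bonds change has an electronic energy at B3LYP-D3(BJ)/def2-SVP in the gas phase of 24.5 kcal/mol above the minimum at the reactant end of the path, with 2.09 Å for O5-C4 (bond order 0.40). And how high is that saddle point, by the calculation's own reckoning? The climb comes out as a barrier in electronic energy above the minimum at the reactant end of the path at B3LYP-D3(BJ)/def2-SVP in the gas phase that comes to 24.5 kcal/mol. Beside it stands a barrier in electronic energy above the minimum at the reactant end of the path at ωB97M-V/def2-TZVP//B3LYP-D3(BJ)/def2-SVP in the gas phase that comes to 28.2 kcal/mol.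

How far has the change of the bonds come at that saddle point, measured on its own scale? Judged by how far the bond change has come at the transition state, 59% (under 40% early, over 60% late), the transition state is central; the per cent of the stretch says where it lies on the way, which is another measure. Where along the way does O5-C4 reach the middle of its change? O5-C4 reaches half of its change at 54% of the stretch of the path in which the bonds change. Along the path the bonds change in one stage.

What remains of O5-C4 on the other side of the saddle point? The point at 93% of the stretch of the path in which the bonds change has an electronic energy at B3LYP-D3(BJ)/def2-SVP in the gas phase of 19.1 kcal/mol above the minimum at the reactant end of the path, with 2.34 Å for O5-C4 (bond order 0.14). At 93% of that stretch the path is not yet at its end: the energy there lies 38.1 kcal/mol above the minimum at the product end of the path. The step carries a -19.0 kcal/mol reaction energy in electronic energy between the minima at the two ends of the path at B3LYP-D3(BJ)/def2-SVP in the gas phase.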